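The bonds that have to break in `O=[N+]([O-])c1cccc(-[n:9]2[c:1](=O)[o:5][c:8](-c3ccccc3)[n:4]2)c1>>O=[C:1]=[O:5].O=[N+]([O-])c1cccc([N-:9][N+:4]#[C:8]c2ccccc2)c1` are C8-O5 and N9-C1, and no bond is drawn as forming. As drawn, from left to right, this step is a loss of carbon dioxide from a 1,3,4-oxadiazol-2(3H)-one to a nitrile imine. The reactant holds a five-membered ring with two nitrogens, one oxygen and two carbons. Reading around it, N9 is bonded to C1 and N4, C1 to O5 and to an oxygen outside the ring, O5 to C8, and C8 to N4 by a double bond. A phenyl ring stands on C8 and a nitrophenyl ring on N9, with the nitro group meta to the carbon that bears N9. Breaking C8-O5 and N9-C1 cuts the ring in two places, so C1 and O5, with the oxygen outside the ring, depart as carbon dioxide. What remains is an open chain of N9, N4 and C8, drawn with a formal negative charge on N9, a formal positive charge on N4 and a triple bond between N4 and C8. In the carbon dioxide, C1-O5 rises to a double bond. The drawing leaves open how the two breaking bonds share the path, how high the path climbs and where its transition state stands.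

What follows is electronic energy at B3LYP-D3(BJ)/def2-SVP in the gas phase wherever nothing else is named, with each barrier counted from the minimum at the reactant end of the path. The bond orders are of Wiberg's kind, in the IAO basis. Do C8-O5 and N9-C1 change together or one after the other? Along the path C8-O5 changes before N9-C1. C8-O5 is half changed at 30% of the stretch of the path in which the bonds change, and N9-C1 is half changed at 51% of that stretch. The atoms to look at on the climb are C8 and O5, then N9 and C1. In the calculation, at 49% of the stretch of the path in which the bonds change the electronic energy at B3LYP-D3(BJ)/def2-SVP in the gas phase is 52.0 kcal/mol above the minimum at the reactant end of the path, with C8-O5 at 2.23 Å (bond order 0.21), N9-C1 at 1.72 Å (0.59). Where does the transition state lie? The transition state lies at 55% of the stretch of the path in which the bonds change, and judged by how far the bond changes have come, the transition state is late. How high does the path reach there? The step carries a 52.4 kcal/mol barrier in electronic energy above the minimum at the reactant end of the path at B3LYP-D3(BJ)/def2-SVP in the gas phase. Beside it stands a 58.8 kcal/mol barrier in electronic energy above the minimum at the reactant end of the path at ωB97M-V/def2-TZVP//B3LYP-D3(BJ)/def2-SVP in the gas phase. On the far side of the transition state, the same two bonds, C8-O5 and N9-C1, remain the ones to read. In the calculation, at 97% of the stretch of the path in which the bonds change the electronic energy at B3LYP-D3(BJ)/def2-SVP in the gas phase is 43.6 kcal/mol above the minimum at the reactant end of the path, with C8-O5 at 2.69 Å (bond order 0.01), N9-C1 at 2.24 Å (0.13). The point at 97% of that stretch is not the path's end: its energy stands 8.8 kcal/mol above the minimum at the product end of the path. The calculation gives a reaction energy in electronic energy between the minima at the two ends of the path at B3LYP-D3(BJ)/def2-SVP in the gas phase that comes to 34.8 kcal/mol.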